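The bonds that have to be made and broken can be read from the labelled reaction as drawn, `COC(=O)c1ccc([C@@:2]2(C(F)(F)F)[CH2:7][C:4](=O)[O:8]2)cc1>>COC(=O)c1ccc([C:2](C(F)(F)F)=[CH2:7])cc1.O=[C:4]=[O:8]`.

The step drawn here, read from left to right, is a loss of carbon dioxide from a beta-lactone ([2+2] cycloreversion to an alkene).

The reactant is a lactone built on a four-membered ring of three carbon atoms and one oxygen atom. Within this ring, C2 is bonded to C7 and O8, and C4 is bonded to C7 and O8. C7 is a methylene carbon. C4 is the carbonyl carbon of the lactone, and its unlabelled carbonyl oxygen lies outside the ring. C2 carries a trifluoromethyl group and a benzene ring, and the ring position opposite C2 holds a methyl ester group.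

The product side has two separate molecules. One is an alkene with a methylene end, C7, doubly bonded to C2; the trifluoromethyl group and the ester-bearing benzene ring stand on C2. The other is carbon dioxide, in which C4 is doubly bonded to O8 and to the former carbonyl oxygen.

Two bonds break: C7-C4 and C2-O8. They share no atom and lie on opposite edges of the ring. The product side contains no bond between atoms that were unbonded in the lactone. The two remaining ring bonds change in the drawing: C7-C2 rises to a double bond, and O8-C4 rises to a double bond. C2 has four different substituents in the lactone and is drawn as a stereocentre; in the alkene it has three neighbours, C7 among them.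

The energies are electronic, in the gas phase; both levels are run on one set of geometries, from B3LYP-D3(BJ)/def2-SVP; each reaction energy is taken between the separate, relaxed molecules of the two sides. This step's reaction energy is -10.4 kcal/mol at B3LYP-D3(BJ)/def2-SVP and -16.8 kcal/mol at B3LYP-D3(BJ)/def2-TZVP: a shift of -6.4 kcal/mol. In this class, with 172 steps counted, the same change of level shifts the reaction energy by -6.0 kcal/mol in the median, by -6.7 kcal/mol to -5.1 kcal/mol in eight of ten; among those counted, this step lies inside that span. As to a further step of the class, the class's rule gives its reaction energy at B3LYP-D3(BJ)/def2-TZVP as the one at B3LYP-D3(BJ)/def2-SVP less 6.0 kcal/mol, give or take 0.9 kcal/mol, that span's farthest reach from its median; the margin is on the shift between the two levels alone, not on how accurate either level is. Worked on this step, -10.4 kcal/mol less 6.0 kcal/mol makes -16.4 kcal/mol; the value computed at B3LYP-D3(BJ)/def2-TZVP is -16.8 kcal/mol, 0.4 kcal/mol away, inside the margin.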